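Take this reaction and read it with me: `COC(=O)[C:8]1=[C:4](c2cccc(F)c2)[C@@H:7]2O[C@H:6]1[CH:9]=[CH:2]2>>COC(=O)[c:8]1[c:4](-c2cccc(F)c2)[cH:7]o[cH:6]1.[CH:2]#[CH:9]`. What sits on the reacting atoms? Start at C8: it carries the methyl ester group, joined through the carbonyl carbon. Its double-bond partner C4 carries the fluorophenyl ring, with the fluorine meta to the point of attachment. Now look at the neighbours. C7 is bonded to C4, C6 is bonded to C8, and each of these two carbons bears one hydrogen and the ring oxygen. The remaining pair, C2 and C9, bear one hydrogen each and are joined by a double bond; C2 is bonded to C7, and C9 is bonded to C6. So the ester group stands next to C6 and the fluorophenyl ring next to C7, and the two sides of the molecule differ as drawn. C2 and C9 themselves carry no substituent at all.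

The step drawn here, read from left to right, is a retro-Diels-Alder loss of an alkyne from a 7-oxanorbornadiene to a furan.

What happens to the atoms, then? In the reactant the oxygen bridges C6 and C7, and those two carbons are also linked by two carbon paths: one runs through C8 and C4, the other through C9 and C2. The step cuts the second path at both of its ends. C7-C2 breaks, and C6-C9 breaks. Those are the two bonds that break, and no new bond forms between atoms that stood apart. The two carbons that leave, C2 and C9, go off as acetylene, `[CH:2]#[CH:9]`, and the C9-C2 double bond becomes a triple bond. What remains is the furan `COC(=O)[c:8]1[cH:6]o[cH:7][c:4]1-c1cccc(F)c1`, a five-membered ring of four carbons and one oxygen. Written with alternating bonds, C7-C4 rises to a double bond, C8-C6 rises to a double bond, and C4-C8 drops to a single bond. The ester group stays on C8 and the fluorophenyl ring stays on C4, now neighbours on the furan, and C6 and C7 each keep their hydrogen, now on either side of the oxygen. One molecule goes in, and two come out. Where on the path between them does the saddle point lie, and how far have C7-C2 and C6-C9 come there?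

How far a bond has come means the share that it has made of its change in Wiberg bond order between the path's two ends; energies are electronic, at B3LYP-D3(BJ)/def2-SVP, in the gas phase, counted from the minimum at the reactant end of the path. 37.7 kcal/mol is the barrier, +11.6 kcal/mol the reaction energy. The saddle point in numbers: C7-C2 2.23 Å (bond order 0.36) and C6-C9 2.08 Å (bond order 0.42). On the mean the two breaking bonds have come 60% of their way at the saddle point; the 90 steps of its class computed alike show a median of 60%, eight of ten between 59% and 62%: this step lies at that median. Cut in two at their median reaction energy, +11.2 kcal/mol, these steps part so: the less uphill half has its saddle points at a median of 60%, the other half at 61%: in this class the two halves do not part clearly; this step is of the more uphill half. Its class beside two others computed alike, in the order of their median reaction energies; each gives that median and the median of how far the bonds have come at the saddle points: a Diels-Alder reaction with an alkyne as the dienophile, 78 steps: -54.9 kcal/mol, 29%; a propargyl Claisen-type [3,3]-sigmatropic rearrangement to an allene, 120 steps: -24.9 kcal/mol, 38%; this step's class, 90 steps: +11.2 kcal/mol, 60%.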